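`CC(C)CC[C@:9]1([N:3](C)C)[N:8]=[N:2]1`

The bonds at stake are C9-N8 and C9-N2, as labelled in `CC(C)CC[C@:9]1([N:3](C)C)[N:8]=[N:2]1>>CC(C)CC[C:9][N:3](C)C.[N:8]#[N:2]`. As drawn, from left to right, this step is a loss of dinitrogen from a diazirine to a carbene. On the left stands one molecule, `CC(C)CC[C:9]1([N:3](C)C)[N:8]=[N:2]1`, whose ring has three atoms. C9 is the ring's carbon; N8 and N2 are its two nitrogen atoms, joined to each other by a double bond and each joined to C9 by a single bond. The two nitrogen atoms carry no further substituent. Outside the ring, C9 bears the dimethylamino group, attached through N3, and an isopentyl chain, in which two methylene units lead to a carbon with two methyl groups. The right side holds two separate molecules. One is dinitrogen, `[N:8]#[N:2]`, made up of N8 and N2 with a triple bond drawn between them. The other is the carbene `CC(C)CC[C:9][N:3](C)C`, in which C9 is the carbene carbon and carries no hydrogen. C9-N8 and C9-N2 break, and the drawing marks no bond as forming: no atom on the right has a bonding partner that it lacked on the left. The ring is absent on the right, and the nitrogen pair has no link to the rest of the structure there. The class is one in which one molecule becomes two; everything here is at B3LYP-D3(BJ)/def2-SVP in the gas phase, the geometries and harmonic frequencies too; the two reaction energies told here are taken between the separate, relaxed molecules of the two sides, as the product side's energy less the reactant side's. For this step the calculation gives a reaction energy of -13.4 kcal/mol in electronic energy and of -16.6 kcal/mol with zero-point energy: its correction is -3.2 kcal/mol. Splitting one molecule into two turns some vibrations into free motion; each vibration holds zero-point energy even at absolute zero, and the product side carries less of that energy. Over all 8,144 computed steps in which one molecule becomes two, whatever their class, none larger than 24 non-hydrogen atoms, the corrections have their median at -3.8 kcal/mol; -5.0 kcal/mol to -2.4 kcal/mol holds four in five; for any such step of a class not counted here: take 3.8 kcal/mol off its electronic reaction energy; margin 1.4 kcal/mol. Narrowed to this class (107 counted steps) the median correction is -4.1 kcal/mol and four in five fall between -4.4 kcal/mol and -3.2 kcal/mol; the step told here stands at the upper end of that range. The reaction energy with zero-point energy of a further step of this class is estimated by its electronic reaction energy less 4.1 kcal/mol, the margin being 0.9 kcal/mol, as far as that range reaches from the median; the two margins come from how far the corrections scatter; the error of the level itself is in neither. This step by the coarser rule: -17.2 kcal/mol, against -16.6 kcal/mol from the calculation, a gap of 0.6 kcal/mol, inside that rule's margin of 1.4 kcal/mol. The class's rule, worked likewise: -13.4 kcal/mol less 4.1 kcal/mol gives -17.5 kcal/mol, 0.9 kcal/mol from the computed -16.6 kcal/mol, inside the class's margin of 0.9 kcal/mol; of the two the rule by the count of molecules lands nearer. For steps of this kind the more reliable ωB97M-V/def2-TZVP puts the electronic reaction energy about 6 kcal/mol lower than B3LYP-D3(BJ)/def2-SVP does, which would make it about -19 kcal/mol for this step.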